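What comes to mind on seeing `N[C:2](=O)[CH3:8].[H]/N=[N:1]/[H]>>[CH4:8].[H]/N=[N:1]/[C:2](N)=O`? The forecaster thought of a concerted exchange through four centers. It pictured N1 going to the carbonyl carbon C2 and H1 passing to the methyl carbon C8.

Partner A is `[H]/N=[N:1]/[H]`, which bears N1 and H1, and partner B is `[CH3:8][C:2](N)=O`, which bears C2 and C8. Two bonds form, C8-H1 and C2-N1, and two break, N1-H1 and C8-C2. The carbon C8 leaves as methane, and the reacting atoms form a ring of four atoms at the transition state.

How high should the climb be? The forecaster reasoned that a methyl group would leave poorly. It expected the loss of the carbon-carbon bond to cost a great deal. It thought the hydrogen transfer to a saturated carbon would be geometrically awkward. It judged that the nitrogen would be only a weak nucleophile. The forecaster argued that the carbonyl carbon would offer N1 a somewhat electrophilic site and that this would help a little. The forecaster concluded that the costs would outweigh that help.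

What should the lengths be at the saddle point? The forecaster expected C2-N1 to be fairly advanced because bond formation at the carbonyl carbon should be the easiest part. It expected N1-H1 to be stretched yet unbroken.

And the place of the saddle point on the path? The forecaster reasoned that bond breaking at the methyl carbon would be the costly part and would trail. It concluded that the geometry would balance between reactant and product and that the transition state would be central.

Now the calculation. Energies are given in electronic energy at ωB97M-V/def2-TZVP//B3LYP-D3(BJ)/def2-SVP in the gas phase, unless something else is named, and a barrier is counted from the separated molecules. How do the two sides of the step compare? The step has a reaction energy in electronic energy between the separate, relaxed molecules of the two sides at ωB97M-V/def2-TZVP//B3LYP-D3(BJ)/def2-SVP in the gas phase that comes to -1.9 kcal/mol.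

How high is the saddle point? The geometry's own functional yields a barrier in electronic energy above the separated molecules at B3LYP-D3(BJ)/def2-SVP in the gas phase that comes to 77.6 kcal/mol. The calculation then arrives at a barrier in electronic energy above the separated molecules at ωB97M-V/def2-TZVP//B3LYP-D3(BJ)/def2-SVP in the gas phase that comes to 89.2 kcal/mol. The blind forecast of 70.0 kcal/mol for the barrier in electronic energy above the separated molecules at ωB97M-V/def2-TZVP//B3LYP-D3(BJ)/def2-SVP in the gas phase lies 19.2 kcal/mol under the calculated value.

What does the deformation of each molecule cost? The calculation assigns 46.2 kcal/mol of electronic energy to distort partner A into its transition-state shape at B3LYP-D3(BJ)/def2-SVP in the gas phase. For the other molecule it assigns 48.6 kcal/mol of electronic energy to distort partner B into its transition-state shape at B3LYP-D3(BJ)/def2-SVP in the gas phase. Against these stands an electronic interaction energy of -17.1 kcal/mol between the two distorted partners at the transition state at B3LYP-D3(BJ)/def2-SVP in the gas phase.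

Next come the lengths. The optimised structure has C2-N1 at 2.36 Å at the transition state. The forecast of 1.65 Å for C2-N1 is 0.71 Å shorter than the calculated value.

The reactant side has N1-H1 at 1.04 Å at the reactant end of the path, and the saddle point has N1-H1 at 1.58 Å at the transition state. The forecast of 1.30 Å for N1-H1 is 0.28 Å shorter than the calculated value.

The remaining pair shows C8-H1 at 1.35 Å and C8-C2 at 2.02 Å.

What do the electrons do on the way up? Charges are IAO charges and bond orders are Wiberg bond orders in the IAO basis, at B3LYP-D3(BJ)/def2-SVP. The nitrogen appears as N1 with a charge of -0.22 e at the reactant end of the path, and the saddle point has N1 with a charge of -0.29 e at the transition state. Across the two molecules, partner A has taken up 0.06 e of charge at the transition state, and partner B has given up 0.06 e of charge at the transition state.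

How far has each bond come? Among the bonds that form, C8-H1 has made 37% of its change in bond order at the transition state, and C2-N1 has made 21% of its change in bond order. Among the bonds that break, N1-H1 has made 78% of its change in bond order, and C8-C2 has made 66% of its change in bond order. The guess that bond breaking at the methyl carbon would trail does not hold: by this measure C8-C2 is ahead of both forming bonds. On average the four forming and breaking bonds stand at 50% of their change in bond order, with a synchronicity of 0.72 at the transition state. The blind forecast that the transition state would be central holds: the saddle point is central.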